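Start with what sits on and next to the reacting atoms in `CS[CH:5]=[C:7]=O.CC(C)(C)OC[CH:4]=[O:8]>>CS[C@H:5]1[C:7](=O)[O:8][C@@H:4]1COC(C)(C)C`. The left side holds two molecules, and each brings a pair of reacting atoms. In the ketene, C5 carries one hydrogen and the sulfur of a methylthio group, and a double bond joins it to C7. C7 carries no hydrogen at all: its two double bonds run to C5 and to an oxygen that has no label. In the aldehyde, C4 carries one hydrogen and a methylene group, and that methylene group bears the oxygen of a tert-butoxy group. A double bond joins C4 to O8. The step drawn here, read from left to right, is a [2+2] cycloaddition of a ketene with a carbonyl compound to a beta-lactone.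

So what has to change? Pair the atoms off: which atom of the ketene meets which atom of the aldehyde? C5 meets C4, and C7 meets O8. Two bonds form, C5-C4 and C7-O8. C5-C7 drops to a single bond, and C4-O8 drops to a single bond. And the unlabelled oxygen on C7? It stays doubly bonded to C7 as drawn.

What is new in the product? A four-membered ring made of C5, C4, O8 and C7, with O8 as its one oxygen. C5 now bears its hydrogen and the methylthio group inside that new framework, and C4 bears its hydrogen and the methylene group with the tert-butoxy group. Both C5 and C4 are drawn as stereocentres, each with a defined configuration.

Gas phase, electronic energies, barriers from the separated molecules; the geometries come from B3LYP-D3(BJ)/def2-SVP. This step's barrier is 14.9 kcal/mol at B3LYP-D3(BJ)/def2-SVP and 18.2 kcal/mol at B3LYP-D3(BJ)/def2-TZVP: it moves by +3.3 kcal/mol. The class's own record, 357 steps computed alike: a median move of +3.0 kcal/mol, eight of ten from +2.2 kcal/mol to +4.1 kcal/mol: this step lies inside that span. For a next step of this class computed alike: add the class's median to the barrier at B3LYP-D3(BJ)/def2-SVP and allow for 1.1 kcal/mol: so near the sum came to the barrier at B3LYP-D3(BJ)/def2-TZVP in eight of ten or more of these steps. For this step too the sum came within the allowance: 17.9 kcal/mol, 0.3 kcal/mol from its barrier at B3LYP-D3(BJ)/def2-TZVP.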